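`c1ccc([N+:1](=[NH:6])[NH-:2])cc1.C[C:4]#[C:9]C`

Two bonds have to be made, N6-C4 and N2-C9, and no bond has to be broken outright: `c1ccc([N+:1](=[NH:6])[NH-:2])cc1.C[C:4]#[C:9]C>>C[C:4]1=[C:9](C)[NH:2][N:1](c2ccccc2)[NH:6]1`. As drawn, from left to right, this step is a 1,3-dipolar cycloaddition of an azimine to an alkyne. On the left stands the azimine `[NH:6]=[N+:1]([NH-:2])c1ccccc1`, an open chain of three nitrogens. N1 is the middle atom of that chain, and it bears the phenyl ring and the formal positive charge. N6 is one terminal nitrogen, with one hydrogen, joined to N1 by a double bond. N2 is the other terminal nitrogen, also with one hydrogen, joined to N1 by a single bond and carrying the formal negative charge. Beside it stands the alkyne `C[C:4]#[C:9]C`, whose triple bond runs between C4 and C9, with one methyl group on each of these two carbons. On the right stands a single neutral molecule, `C[C:4]1=[C:9](C)[NH:2][N:1](c2ccccc2)[NH:6]1`, a five-membered ring that runs N1, N2, C9, C4, N6 and back to N1. N6-C4 and N2-C9 are the new bonds that close it. N6-N1 drops to a single bond. C4-C9 is a double bond in the ring. Only the level of the energy changes: the geometries are those of B3LYP-D3(BJ)/def2-SVP; a reaction energy is the difference between the separate, relaxed molecules of the two sides; all energies are electronic energies in the gas phase. This step's reaction energy reads -53.0 kcal/mol at B3LYP-D3(BJ)/def2-SVP and -44.9 kcal/mol at B3LYP-D3(BJ)/def2-TZVP, a shift of +8.1 kcal/mol. Within the class, over 413 counted steps, the same change of level shifts the reaction energy by +9.5 kcal/mol in the median, by +7.8 kcal/mol to +11.4 kcal/mol in eight of ten; this step is among those counted and lies inside that span. For a further step in this class, the reaction energy at B3LYP-D3(BJ)/def2-TZVP is estimated as the one at B3LYP-D3(BJ)/def2-SVP plus 9.5 kcal/mol, give or take 1.9 kcal/mol, as far as that span reaches from the median; that margin is on the change of level alone. On this step: -53.0 kcal/mol plus 9.5 kcal/mol gives -43.5 kcal/mol; at B3LYP-D3(BJ)/def2-TZVP the calculation gives -44.9 kcal/mol, 1.4 kcal/mol away, inside the margin.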